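Notes to self on this one, starting from the drawn structures. The open chain `[CH2:3]=[CH:2]/[CH:9]=[CH:1]/C(F)(F)F` has a trifluoromethyl group on its end carbon C1 and a bare methylene end at C3. The ring `O=C1C=CC(=O)[C:7](Br)=[CH:8]1` carries bromine on C7 and a hydrogen on C8, and each of these two carbons is bonded to a carbonyl carbon. C3-C7 and C1-C8 are the two bonds that form. C2-C9 rises to a double bond, while C3-C2, C9-C1 and C7-C8 each drop to a single bond.

The step drawn here, read from left to right, is a Diels-Alder reaction.

The forecaster reasoned that the bromine-bearing quinone should be strongly electron-poor. It reasoned that the trifluoromethyl group would drain the diene and make it a reluctant donor. With both partners electron-poor, the orbital match should be worse than for a plain hydrocarbon diene. Bonding C3 to C7 should also cost something, since a quaternary center would form at the carbon that already bears bromine. The trifluoromethyl group on C1 should add to that cost as C1 bonds to C8. For the whole step, the forecaster expected a strongly downhill trade of two carbon-carbon pi bonds for two new sigma bonds. It reasoned that the lost cross-conjugation of the quinone and the two substituents meeting in the product should trim that gain.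

For everything from here on, barriers are counted from the separated molecules; unless something else is named they are given in electronic energy, in the gas phase, at ωB97M-V/def2-TZVP//B3LYP-D3(BJ)/def2-SVP. The transition state is exo, with the reacting atoms in a ring of six atoms. The calculation finds a barrier in electronic energy above the separated molecules at ωB97M-V/def2-TZVP//B3LYP-D3(BJ)/def2-SVP in the gas phase that comes to 21.5 kcal/mol. On the height of that climb, the blind forecast of 22.0 kcal/mol for the barrier in electronic energy above the separated molecules at ωB97M-V/def2-TZVP//B3LYP-D3(BJ)/def2-SVP in the gas phase came out 0.5 kcal/mol too high, which counts as a hit. Over the whole step there is a reaction energy in electronic energy between the separate, relaxed molecules of the two sides at ωB97M-V/def2-TZVP//B3LYP-D3(BJ)/def2-SVP in the gas phase that comes to -44.5 kcal/mol. The blind forecast of -32.0 kcal/mol for the reaction energy in electronic energy between the separate, relaxed molecules of the two sides at ωB97M-V/def2-TZVP//B3LYP-D3(BJ)/def2-SVP in the gas phase came out 12.5 kcal/mol too high.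

Now the starting point of the count. The calculation also arrives at a barrier in electronic energy above the complex of the two partners at ωB97M-V/def2-TZVP//B3LYP-D3(BJ)/def2-SVP in the gas phase that comes to 24.8 kcal/mol. How far apart do the two zeros lie? Counted from the complex of the two partners the barrier in electronic energy at B3LYP-D3(BJ)/def2-SVP in the gas phase is 5.9 kcal/mol higher than counted from the separated molecules. Keep basis-set superposition in mind: with a double-zeta basis, partners that sit close use each other's basis functions, so the complex and the saddle point both come out a few kcal/mol too low relative to the separated molecules.

Next comes the level of theory. Keeping the structures of the saddle point and of the minima on both sides as B3LYP-D3(BJ)/def2-SVP gave them, the barrier in electronic energy above the separated molecules in the gas phase is 14.2 kcal/mol at B3LYP-D3(BJ)/def2-SVP, 27.9 kcal/mol at B3LYP/6-31G(d), 21.6 kcal/mol at M06-2X/def2-TZVP, 18.9 kcal/mol at ωB97X-D/def2-SVP and 21.5 kcal/mol at ωB97M-V/def2-TZVP. Each of these can also be read as a shift. Going shift by shift, set against B3LYP-D3(BJ)/def2-SVP, B3LYP/6-31G(d)//B3LYP-D3(BJ)/def2-SVP raises the barrier, counted from the separated molecules, by 13.7 kcal/mol, both in electronic energy in the gas phase. Likewise, set against B3LYP-D3(BJ)/def2-SVP, M06-2X/def2-TZVP//B3LYP-D3(BJ)/def2-SVP raises the barrier, counted from the separated molecules, by 7.4 kcal/mol, both in electronic energy in the gas phase. For the remaining one, set against B3LYP-D3(BJ)/def2-SVP, ωB97X-D/def2-SVP//B3LYP-D3(BJ)/def2-SVP raises the barrier, counted from the separated molecules, by 4.7 kcal/mol, both in electronic energy in the gas phase.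

Continuum models come last. For the polar medium, going from the gas phase to a conductor-like polarizable continuum model of acetonitrile at B3LYP-D3(BJ)/def2-SVP, in electronic energy, lowers the barrier, counted from the separated molecules, by 1.3 kcal/mol, while going from the gas phase to the SMD (solvation model based on density) continuum model of acetonitrile at B3LYP-D3(BJ)/def2-SVP, in electronic energy, lowers the barrier, counted from the separated molecules, by 1.2 kcal/mol. For the second solvent, going from the gas phase to a conductor-like polarizable continuum model of toluene at B3LYP-D3(BJ)/def2-SVP, in electronic energy, moves the barrier, counted from the separated molecules, by 0.6 kcal/mol, which counts as about the same, and going from the gas phase to the SMD (solvation model based on density) continuum model of toluene at B3LYP-D3(BJ)/def2-SVP, in electronic energy, moves the barrier, counted from the separated molecules, by 0.7 kcal/mol, which counts as about the same.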